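Start with the bonds: in `O=[C:5]([CH:6]=[N+:3]=[N-:1])[CH2:8]COC(F)(F)F>>[N:1]#[N:3].O=[C:5]=[CH:6][CH2:8]COC(F)(F)F`, which have to be made and which have to be broken? One bond has to form, C8-C6, and two have to break, C8-C5 and C6-N3. As drawn, from left to right, this step is a Wolff rearrangement.

What are you looking at on the left? It is a single molecule, a ketone with a diazo group on the carbon beside its carbonyl. C5 is the carbonyl carbon, and it has three neighbours: its oxygen, C6 and C8. C6 carries one hydrogen and the diazo group, with N3 bound to C6 and N1 at the end of the group. As drawn, N3 bears the positive formal charge and N1 the negative one. C8 is a methylene carbon at the head of a chain: a second methylene, then an oxygen, then a trifluoromethyl group. Beyond C8, the chain holds no reacting atom.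

Where does C8 end up? It is bound to C5 on the left and to C6 on the right. And what leaves C6? N3 departs from that carbon and keeps N1 attached to it. The right-hand side therefore holds two molecules, and neither carries a formal charge. One is dinitrogen, in which N3-N1 rises to a triple bond. The other is a ketene, in which C5-C6 rises to a double bond. C5 now has two neighbours, its oxygen and C6, while C6 bears its hydrogen, C5 and C8.

Electronic energies in the gas phase, barriers from the reactant at its lowest located minimum; both levels on geometries from B3LYP-D3(BJ)/def2-SVP. This step's barrier reads 44.9 kcal/mol at B3LYP-D3(BJ)/def2-SVP and 39.0 kcal/mol at B3LYP-D3(BJ)/def2-TZVP, a move by -5.9 kcal/mol. The 101 steps of its class computed alike show -5.7 kcal/mol in the median for that change, eight of ten between -6.2 kcal/mol and -4.9 kcal/mol: this step lies inside that span. The barrier at B3LYP-D3(BJ)/def2-SVP with the class's median added came within 0.8 kcal/mol of the barrier at B3LYP-D3(BJ)/def2-TZVP in eight of ten or more of these steps: allow for as much on a next step of the class. For this step the sum is 39.2 kcal/mol and the barrier at B3LYP-D3(BJ)/def2-TZVP 39.0 kcal/mol: 0.2 kcal/mol apart, within the allowance; taken as it is, the barrier at B3LYP-D3(BJ)/def2-SVP misses that at B3LYP-D3(BJ)/def2-TZVP by 5.9 kcal/mol; this step is one of the 101 steps counted.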